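Start with what is drawn. The reactant `[H]/N=[C:8]1/C[NH:5][CH2:7][N:4]1O` is a five-membered ring. C8 carries an exocyclic imine group and is bonded inside the ring to N4 and to a methylene carbon. N4 bears a hydroxyl group and is also bonded to C7, a methylene carbon. N5 is a secondary amine that sits between C7 and the other methylene carbon. The products are `O[N:4]=[CH2:7]` and `[H]/N=[C:8]1/C[NH:5]1`, a small oxime piece and a three-membered ring. To get there, N5-C8 forms, N4-C8 breaks and C7-N5 breaks, and C7-N4 rises to a double bond. The reacting atoms N4, C7, N5 and C8 make up a ring of four atoms at the transition state.

What would one expect from these structures alone? The forecaster reasoned that the hydroxyl group should let N4 leave C8 with the bonding electron pair. It thought that the imine group on C8 would support positive character there while N4 departs. The forecaster pictured N5 attacking C8 while still attached to C7, so that N5-C8 would change before C7-N5. It expected the path to run in two stages through a single transition state, with loss of N4 from C8 and bridging by N5 to be followed by release of C7. The forecaster argued that the top of so costly a step should already look like the small-ring product, so it should be late. The forecaster also expected a high barrier, since nothing catalyses the fragmentation.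

Now the path itself, from the reactant end onward. Two conventions apply throughout: what follows is electronic energy at B3LYP-D3(BJ)/def2-SVP in the gas phase wherever nothing else is named, with each barrier counted from the minimum at the reactant end of the path, and by bond order is meant the Wiberg bond order in the IAO basis, by charge the IAO charge.

The place to look on the way up is the pair of bonds at C8, with C7-N5 as a check: at 24% of the stretch of the path in which the bonds change the electronic energy at B3LYP-D3(BJ)/def2-SVP in the gas phase is 54.8 kcal/mol above the minimum at the reactant end of the path, with N5-C8 at 1.96 Å (bond order 0.16), N4-C8 at 1.90 Å (0.69), C7-N5 at 1.45 Å (1.00).

Next comes the question of where the top lies. In the calculation, the transition state comes at 59% of the stretch of the path in which the bonds change. On its position, the blind forecast that the transition state would be late holds: judged by how far the bond changes have come, the transition state is late.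

How high is that top? The climb comes out as a 92.2 kcal/mol barrier in electronic energy above the minimum at the reactant end of the path at B3LYP-D3(BJ)/def2-SVP in the gas phase. A second method on the same geometry gives a 94.1 kcal/mol barrier in electronic energy above the minimum at the reactant end of the path at ωB97M-V/def2-TZVP//B3LYP-D3(BJ)/def2-SVP in the gas phase. The blind forecast of 47.0 kcal/mol for the barrier in electronic energy above the minimum at the reactant end of the path at B3LYP-D3(BJ)/def2-SVP in the gas phase was 45.2 kcal/mol too low.

Beyond the top, the thing to watch is the methylene carbon C7 and its remaining tie to N5. Close to the product end of the stretch, at 97% of the stretch of the path in which the bonds change the electronic energy at B3LYP-D3(BJ)/def2-SVP in the gas phase is 59.4 kcal/mol above the minimum at the reactant end of the path, with N5-C8 at 1.40 Å (bond order 1.02), N4-C8 at 2.68 Å (0.01), C7-N5 at 2.29 Å (0.08).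

Do the bonds change one after the other? For the two breaking bonds, along the path C7-N5 lags behind N4-C8. Turning to the new bond and the amine's old bond: the blind forecast that N5-C8 would change before C7-N5 along the path has the numbers leaning its way: they put N5-C8 ahead, though not by enough on every measure for a firm call. As to how many stages the path has, the forecast that the path would run in two stages does not hold: along the path the bonds change in one stage.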